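Let us start at the reactant end of the path, with every bond still as drawn, and put the molecule on the board: `CC(C)(C)[C@@:9]1(C)[CH:1]=[CH:6][C:4]1=O`. The ring in this molecule has four members. Going round it, we meet C9, C1, C6 and C4, and then we are back at C9. C9 carries a methyl group and a tert-butyl group besides its two ring bonds. C1 and C6 each carry one hydrogen and share the double bond of the ring. C4 is the carbonyl carbon, tied to C6 on one side and to C9 on the other. Now we write the right-hand side underneath it: `CC(C)(C)/[C:9](C)=[CH:1]\[CH:6]=[C:4]=O`. As drawn, from left to right, this step is an electrocyclic ring opening of a cyclobutenone to a vinylketene.

Let us compare the two drawings atom by atom. C4-C9 breaks, and it is the one bond on the board that goes. The rest is a reshuffle along the chain of carbons: C1-C9 rises to a double bond, C6-C1 drops to a single bond, and C4-C6 rises to a double bond. The oxygen stays on C4, and the methyl and tert-butyl groups stay on C9.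

We need a way of measuring all this, and two conventions go up in the corner of the board. First, what follows is electronic energy at B3LYP-D3(BJ)/def2-SVP in the gas phase wherever nothing else is named, with each barrier counted from the minimum at the reactant end of the path. Second, by bond order is meant the Wiberg bond order in the IAO basis.

With those in place we walk the path and keep our eye on C4-C9, the bond drawn as breaking. What do we see at our first stop? 25% into the stretch of the path in which the bonds change, the electronic energy at B3LYP-D3(BJ)/def2-SVP in the gas phase stands at 16.7 kcal/mol above the minimum at the reactant end of the path; C4-C9 is 1.82 Å long (bond order 0.76). C4-C9 is still the bond we ask about. Where in the stretch does it reach the midpoint of its change? C4-C9 reaches half of its change at 54% of the stretch of the path in which the bonds change. The path runs in one stage.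

How high is the barrier the atoms have to cross? The calculation gives a barrier in electronic energy above the minimum at the reactant end of the path at B3LYP-D3(BJ)/def2-SVP in the gas phase that comes to 29.8 kcal/mol, and beside it we write a barrier in electronic energy above the minimum at the reactant end of the path at ωB97M-V/def2-TZVP//B3LYP-D3(BJ)/def2-SVP in the gas phase that comes to 33.6 kcal/mol.

Now to the saddle itself. How far has the bond change come at the transition state? Judged by how far the bond change has come at the transition state, 62% (under 40% early, over 60% late), the transition state is late; the per cent of the stretch says where it lies on the way, which is another measure. And where on the path do we place it? The transition state comes at 63% of the stretch of the path in which the bonds change. We read C4-C9 once more at that spot: 63% into the stretch of the path in which the bonds change, the electronic energy at B3LYP-D3(BJ)/def2-SVP in the gas phase stands at 29.8 kcal/mol above the minimum at the reactant end of the path; C4-C9 is 2.15 Å long (bond order 0.38). The point at 63% of that stretch is not the path's end: its energy stands 29.7 kcal/mol above the minimum at the product end of the path. The whole step carries a 0.1 kcal/mol reaction energy in electronic energy between the minima at the two ends of the path at B3LYP-D3(BJ)/def2-SVP in the gas phase.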